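`CC(C)O/[CH:1]=[CH:2]\[CH2:6][O:8][C:4]#[N:5]>>CC(C)O[C@@H:1]([CH:2]=[CH2:6])[N:5]=[C:4]=[O:8]`

`COc1ccc(/[CH:1]=[CH:2]\[CH2:6][O:8][C:4]#[N:5])cc1>>COc1ccc([C@@H:1]([CH:2]=[CH2:6])[N:5]=[C:4]=[O:8])cc1`

The two reactions drawn here belong to one class: read from left to right, each is a [3,3]-sigmatropic rearrangement of an allylic cyanate or thiocyanate to an isocyanate or isothiocyanate.

The single change between the two structures is the group on C1: isopropoxy in the isopropoxy member, 4-methoxyphenyl in the 4-methoxyphenyl member. The rest of the reacting frame is identical. Each reactant is an allylic cyanate: C1 is double-bonded to C2, C2 is joined to the methylene carbon C6, C6 carries O8, and O8 is bonded to the cyano carbon C4, which has a triple bond to N5.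

In both reactions N5-C1 forms and O8-C6 breaks in the same step, and at the transition state the reacting atoms form a ring of six atoms. C6-C2 rises to a double bond and C2-C1 drops to a single bond. C4-O8 rises to a double bond, while the triple bond N5-C4 becomes a double bond.

The changed group sits directly on C1, an atom that gains a bond. In the isopropoxy member an oxygen links the group to C1; in the 4-methoxyphenyl member a ring carbon does, with the methoxy group para to that link, further off.

The products are isocyanates. C1 carries the group, a hydrogen, the isocyanate nitrogen N5 and a vinyl group made of C2 and C6.

Either member's barrier starts from the reactant at its lowest located minimum; two barriers that lie 1.0 kcal/mol or less apart count as too close to call; all barriers here are electronic energies from one level, B3LYP-D3(BJ)/def2-SVP; one set of geometries, from the gas phase, serves both media. In the gas phase the barrier is 9.3 kcal/mol for the isopropoxy member and 13.6 kcal/mol for the 4-methoxyphenyl member: the isopropoxy member has the lower one, by 4.3 kcal/mol. The isopropoxy member comes to a barrier of 7.5 kcal/mol in a conductor-like polarizable continuum model of toluene, the 4-methoxyphenyl member to one of 12.1 kcal/mol; between the two lies a gap of 4.6 kcal/mol, the isopropoxy member being the lower. The isopropoxy member's barrier moves by -1.8 kcal/mol from the gas phase to the conductor-like model of toluene, the 4-methoxyphenyl member's by -1.5 kcal/mol: the gap (the 4-methoxyphenyl member's barrier less the isopropoxy member's) goes from +4.3 kcal/mol to +4.6 kcal/mol and so moves by 0.3 kcal/mol. For the 206 pairs counted in this class, which 148 reactions make up, barriers move by 0.6 kcal/mol in the median, gaps by 0.4 kcal/mol, each taken without its sign; in eight of ten pairs the gap moves by 1.1 kcal/mol at most; of the 141 pairs whose gap is called in the gas phase, the order is kept in the conductor-like model of toluene by 137, turned round by none and too close to call for 4; this pair is among those counted. Where a further pair of the class comes in, the gap in the gas phase stands for the gap in the conductor-like model of toluene, give or take 1.1 kcal/mol in eight cases of ten; against a gap's 0.4 kcal/mol, a barrier's own median move is 0.6 kcal/mol: more, but not twice as much; what is counted is how the change of medium carries through a pair, not the error of the continuum model. With 0.3 kcal/mol, the move of this pair's gap lies within the 1.1 kcal/mol that eight of ten keep; the pair's order holds: the isopropoxy member has the lower barrier in the gas phase and in the conductor-like model of toluene.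

How often such an estimate holds was counted on some computed cases of the class; for further cases it may hold less often.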